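Step as drawn: `CO/[CH:2]=[CH:7]/[CH:4]=[CH2:9].FC[CH:5]=[O:3]>>CO[C@H:2]1[CH:7]=[CH:4][CH2:9][C@H:5](CF)[O:3]1`. C2 carries the methoxy group and stands at one end of the four-carbon chain running C2, C7, C4, C9. C9 is a bare methylene end. C5 is the aldehyde carbon with the fluoromethyl group next to it, and O3 is its carbonyl oxygen. Two bonds form, C9-C5 and C2-O3, and a six-membered ring closes with O3 in it. C4-C7 gains double-bond character, while C9-C4, C7-C2 and C5-O3 each drop to a single bond.

As drawn, from left to right, this step is a hetero-Diels-Alder reaction of a diene with a heterodienophile.

One would expect the methoxy group and the fluoromethyl group to make a favourable polar pairing. The forecaster reasoned that the carbon-oxygen double bond would be a weaker partner than an activated alkene. It reasoned that a calculation with no solvent would give no help to a polarized transition state. The forecaster reasoned that two pi bonds would give way to two single bonds, one of them a strong carbon-oxygen bond. It expected a release of energy smaller than in all-carbon cases because the carbonyl pi bond would be strong.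

Here the level is ωB97M-V/def2-TZVP//B3LYP-D3(BJ)/def2-SVP in the gas phase, energies are told in electronic energy and a barrier is measured from the separated molecules, save where something else is named. The transition state computed for this step is the exo one. The calculation arrives at a barrier that comes to 17.4 kcal/mol in electronic energy above the separated molecules at ωB97M-V/def2-TZVP//B3LYP-D3(BJ)/def2-SVP in the gas phase. The blind forecast of 23.0 kcal/mol for the barrier in electronic energy above the separated molecules at ωB97M-V/def2-TZVP//B3LYP-D3(BJ)/def2-SVP in the gas phase turned out 5.6 kcal/mol too high.

Now the kinds of energy, one at a time. Bringing in zero-point energy leaves a barrier that comes to 19.8 kcal/mol in electronic energy with zero-point energy above the separated molecules at ωB97M-V/def2-TZVP//B3LYP-D3(BJ)/def2-SVP in the gas phase. Enthalpy comes with a barrier that comes to 18.7 kcal/mol in enthalpy above the separated molecules at ωB97M-V/def2-TZVP//B3LYP-D3(BJ)/def2-SVP in the gas phase. The harmonic treatment of free energy goes with a barrier that comes to 32.9 kcal/mol in free energy (harmonic, 1 atm) above the separated molecules at ωB97M-V/def2-TZVP//B3LYP-D3(BJ)/def2-SVP in the gas phase. The treatment of low modes after Grimme places each vibration's entropy between that of a harmonic oscillator and that of a free rotor, closer to the rotor the softer the vibration, while zero-point energy and enthalpy stay harmonic. That treatment, taken with the molar standard state, comes with a barrier that comes to 31.5 kcal/mol in free energy (low modes after Grimme, 1 M) above the separated molecules at ωB97M-V/def2-TZVP//B3LYP-D3(BJ)/def2-SVP in the gas phase.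

Next, the level, with the structures held fixed. On the geometries optimised at B3LYP-D3(BJ)/def2-SVP, the saddle point's and those of the minima on both sides, the barrier in electronic energy above the separated molecules in the gas phase comes to 12.1 kcal/mol at B3LYP-D3(BJ)/def2-SVP, 11.5 kcal/mol at B3LYP-D3(BJ)/6-31G(d), 14.0 kcal/mol at M06-2X/6-31G(d), 10.4 kcal/mol at PBE0-D3(BJ)/def2-SVP and 17.4 kcal/mol at ωB97M-V/def2-TZVP.

The medium is the last thing to vary. At B3LYP-D3(BJ)/def2-SVP, in electronic energy, the SMD (solvation model based on density) continuum model of acetonitrile in place of the gas phase moves the barrier, counted from the separated molecules, by 0.7 kcal/mol: the two values count as about the same. For the other solvent, at B3LYP-D3(BJ)/def2-SVP, in electronic energy, the SMD (solvation model based on density) continuum model of toluene in place of the gas phase moves the barrier, counted from the separated molecules, by 0.4 kcal/mol: the two values count as about the same.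

Now where the step leads. The step ends with a reaction energy of -26.9 kcal/mol in electronic energy between the minima at the two ends of the path at ωB97M-V/def2-TZVP//B3LYP-D3(BJ)/def2-SVP in the gas phase. The calculation also has a reaction energy of -33.8 kcal/mol in electronic energy between the separate, relaxed molecules of the two sides at ωB97M-V/def2-TZVP//B3LYP-D3(BJ)/def2-SVP in the gas phase. The blind forecast of -21.0 kcal/mol for the reaction energy in electronic energy between the separate, relaxed molecules of the two sides at ωB97M-V/def2-TZVP//B3LYP-D3(BJ)/def2-SVP in the gas phase turned out 12.8 kcal/mol too high.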